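A new bond reaches the end carbon of the alkene in this step, while the bonds around the metal are reorganised. `[RhH:4]<-1(<-[C-]#[O+])(<-[CH2:1]=[CH:2]1C/N=C/N1CCC(C(c2ccccc2)c2ccccc2)CC1)(<-[C-]#[O+])<-[P](C(C)C)(C(C)C)C(C)C>>[Rh:4](<-[P](C(C)C)(C(C)C)C(C)C)(<-[C-]#[O+])(<-[C-]#[O+])[C@@H:2]([CH3:1])C/N=C/N1CCC(C(c2ccccc2)c2ccccc2)CC1` By the drawing, C1-H4 forms, and Rh4-H4 and Rh4-C1 break. The step is a hydride shift from rhodium to the end carbon of a bound alkene. In the start drawing, Rh4 holds H4 directly and grips the alkene C2-C1 side-on, through both of its carbons at once. The ligands of Rh4 at the start include triisopropylphosphine and two carbon monoxide ligands. The origin of both geometries and energies is OrbMol v2, which is a neural network potential. The tail on C2 runs through a methylene group to a nitrogen, across a carbon-nitrogen double bond, and on to the nitrogen of a saturated six-membered ring. The ring carbon opposite that nitrogen bears a diphenylmethyl group, with a pair of benzene rings on a single carbon. This tail passes through the step unchanged. In the end drawing, C1 has become a methyl group that carries the former H4, and C2 stands as a stereocentre attached to Rh4 by a single bond. The phosphine and the carbonyl ligands stay on the metal throughout.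

The drawing leaves the approach open: does the alkene already lie in line with the bond from Rh4 to H4? The alkene starts turned across the bond from Rh4 to H4 and must line up on the way. How far has H4 travelled by the saddle point? In the reactant form Rh4-H4 is 1.56 Å, at the transition state 1.61 Å. C1-H4 is 1.62 Å in the transition state and 1.09 Å in the product form. How firmly does the metal still hold the alkene carbons there? Rh4-C1 is 2.22 Å at the saddle, and at the saddle point Rh4-C2 measures 2.12 Å. What happens to the bond joining those carbons? C2-C1 is 1.39 Å in the reactant form, 1.43 Å in the transition state and 1.53 Å in the product form. Which angles frame the path of H4 between the metal and C1? The angle C2-Rh4-H4 measures 76° in the transition state, and the angle Rh4-H4-C1 measures 87° at the saddle. OrbMol v2 approximates ωB97M-V/def2-TZVPD; a small network taught at that level on similar steps corrected its electronic energies. How much energy does the passage cost? The measure is gas-phase electronic energy, from the starting form. The path crosses a saddle point 15.0 kcal/mol above the start. One initial conformer underlies the barrier. The step ends 3.1 kcal/mol below its start, and the product form faces a return barrier of 18.1 kcal/mol. What lies outside these figures? Forms with the ligands rearranged were not computed. Zero-point energy is missing from the electronic energies, and a hydrogen moves in this step.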